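`OC[c:2]1nc[cH:7][n:8][n:5]1.Clc1ccc(C[C:9]#[CH:1])cc1`

A hydroxymethyl group sits on C2 of `OC[c:2]1nc[cH:7][n:8][n:5]1`, a six-membered ring with three nitrogens and three carbons. C2 has N5 and an unlabelled ring nitrogen as neighbours. A hydrogen sits on C7, whose neighbour N8 is bonded to N5. In `Clc1ccc(C[C:9]#[CH:1])cc1` a hydrogen sits on the alkyne end C1, and a methylene group linking to a para-chlorophenyl ring sits on the other alkyne carbon, C9. The reaction is drawn as `OC[c:2]1nc[cH:7][n:8][n:5]1.Clc1ccc(C[C:9]#[CH:1])cc1>>OC[c:2]1nc[cH:7][cH:1][c:9]1Cc1ccc(Cl)cc1.[N:8]#[N:5]`.

The step drawn here, read from left to right, is a Diels-Alder reaction of a triazine or pyridazine with an alkyne in which dinitrogen leaves in the same kinetic step. From the saddle point the path followed at this level leads down to the aromatic ring and dinitrogen; at the bicyclic adduct's geometry, far below the saddle point, it crosses a nearly flat shelf, falling only a little, without stopping at a minimum: on this path cycloaddition and loss of dinitrogen are one step.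

Which atoms of the two molecules become joined? C2 and C7 stand opposite each other in the ring of the triazine, and the two alkyne carbons bridge them. Two bonds form: C2-C9 and C7-C1.

Which bonds of the starting ring are lost? Two bonds break: C2-N5 and N8-C7. N5 and N8 remain bonded to each other and leave as dinitrogen, in which N5-N8 is a triple bond.

What is new in the product? It holds a new six-membered ring with one nitrogen, in which C2, C9, C1 and C7 stand in that sequence. C9-C1, a triple bond in the alkyne, is now a bond of this ring. C2 bears the hydroxymethyl group, C9 bears the methylene group, and C1 and C7 bear one hydrogen each.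

Geometries from B3LYP-D3(BJ)/def2-SVP; on them electronic energies in the gas phase, barriers from the separated molecules. From B3LYP-D3(BJ)/def2-SVP to B3LYP-D3(BJ)/def2-TZVP this step's barrier goes from 15.7 kcal/mol to 20.9 kcal/mol: by +5.2 kcal/mol. In its class the 296 steps computed alike have a median move of +3.5 kcal/mol; eight of ten of those steps lie between +2.7 kcal/mol and +5.0 kcal/mol: this step lies over the upper end of that span. Take what B3LYP-D3(BJ)/def2-SVP gives for the barrier of a next step computed alike, add the class's median, and the result estimates the B3LYP-D3(BJ)/def2-TZVP barrier within an allowance of 1.5 kcal/mol: eight of ten or more of the counted steps lay inside. The bare distance between this step's two barriers is 5.2 kcal/mol; the sum comes to 19.2 kcal/mol with the median, 1.7 kcal/mol away: outside the allowance. This step is one of the 296 steps counted.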